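The forecaster thought that the hard part of this step would be the methyl group. The step as drawn is `N[N:3]([NH2:1])[CH3:5].[H]/[N:4]=[C:7](\C)OC>>CO[C:7](C)([NH2:4])[CH3:5].[H]/[N:1]=[N:3]/N`. Partner A is `[CH3:5][N:3](N)[NH2:1]`, which bears N1, N3, C5 and H1, and partner B is `[H]/[N:4]=[C:7](\C)OC`, which bears N4 and C7.

What must change? Two bonds form, C7-C5 and N4-H1, and two break, C5-N3 and N1-H1. N3-N1 rises to a double bond, and C7-N4 drops to a single bond. The methyl carbon C5 thus passes from N3 to C7, the hydrogen H1 passes from N1 to N4, and the reacting atoms form a ring of six atoms at the transition state.

How high should the climb be? The forecaster reasoned that a hydrogen can bridge two centres cheaply. It argued that a saturated carbon must pass through a five-coordinate, inverted arrangement on its way across the ring, but it was mistaken that inversion is required, since a cyclic transfer of this kind is allowed with retention. The methoxy group on C7 should both withdraw and donate, so C7 should be only moderately hungry for the incoming carbon. The leaving bond at N3 should be weak, and that should lower the cost somewhat. The new double bond between N1 and N3 should also help through partial delocalization. The forecaster concluded that the barrier would stand above that of steps moving hydrogen alone.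

What should the transition state look like? The forecaster expected the two heavy-atom bonds to change nearly in step. It expected the forming C7-C5 bond to be somewhat longer than the breaking C5-N3 bond. It judged that the transition state would be central despite the overall exothermicity.

Does the calculation find an intermediate on the way? The path runs in one stage, through a saddle point with a single imaginary frequency of 517i cm-1. Within that motion, N4-H1 makes up 48% of the stretching of the four forming and breaking bonds in the imaginary mode, and C7-C5 makes up 25% of the stretching of the four forming and breaking bonds in the imaginary mode. The two remaining bonds share the rest: C5-N3 makes up 15% of the stretching of the four forming and breaking bonds in the imaginary mode, and N1-H1 makes up 13% of the stretching of the four forming and breaking bonds in the imaginary mode.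

Now the energy. What follows is electronic energy at ωB97M-V/def2-TZVP on geometries from B3LYP-D3(BJ)/def2-SVP in the gas phase wherever nothing else is named, with each barrier counted from the complex of the two partners. The calculation gives a barrier in electronic energy above the complex of the two partners at ωB97M-V/def2-TZVP//B3LYP-D3(BJ)/def2-SVP in the gas phase that comes to 83.7 kcal/mol. The blind forecast of 45.0 kcal/mol for the barrier in electronic energy above the complex of the two partners at ωB97M-V/def2-TZVP//B3LYP-D3(BJ)/def2-SVP in the gas phase came out 38.7 kcal/mol too low. For the step as a whole, the path has a reaction energy of -15.4 kcal/mol in electronic energy between the minima at the two ends of the path at ωB97M-V/def2-TZVP//B3LYP-D3(BJ)/def2-SVP in the gas phase.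

Where does the cost of reaching the saddle point sit? Each partner must be bent out of its own relaxed shape. The electronic distortion energy of partner B at B3LYP-D3(BJ)/def2-SVP in the gas phase, 20.6 kcal/mol, is smaller than that of partner A, 76.3 kcal/mol. Set beside these two figures comes an electronic interaction energy of -31.4 kcal/mol between the two distorted partners at the transition state at B3LYP-D3(BJ)/def2-SVP in the gas phase.

How do the heavy atoms stand at the saddle point? The optimised structure has C7-C5 measuring 2.43 Å at the transition state, and the path ends with C7-C5 measuring 1.53 Å at the product end of the path. The blind forecast of 2.15 Å for C7-C5 at the transition state came out 0.28 Å too short. The breaking bond starts from C5-N3 measuring 1.45 Å at the reactant end of the path and reaches C5-N3 measuring 2.46 Å at the transition state. The forecast of 2.05 Å for C5-N3 came out 0.41 Å too short.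

And the hydrogen in transit? Its old bond runs from N1-H1 measuring 1.03 Å at the reactant end of the path to N1-H1 measuring 1.11 Å at the transition state. Its new bond shows N4-H1 measuring 1.53 Å and ends with N4-H1 measuring 1.03 Å at the product end of the path.

Which way does charge travel between the partners? The bond orders are of Wiberg's kind, in the IAO basis and the charges are IAO charges, at B3LYP-D3(BJ)/def2-SVP. In this account, partner A has given up 0.10 e of charge at the transition state, and partner B has taken up 0.10 e of charge at the transition state. The moving carbon runs from -0.28 e on C5 at the reactant end of the path to -0.60 e on C5 at the transition state. Which pairing of frontier orbitals has the narrower gap? The gap from the HOMO of partner A to the LUMO of partner B at B3LYP-D3(BJ)/def2-SVP, 6.9 eV, is smaller than the gap from the HOMO of partner B to the LUMO of partner A at B3LYP-D3(BJ)/def2-SVP, 8.2 eV.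

How far has each bond come at the saddle point? Among the forming bonds, the bond order of C7-C5 at the transition state, 0.34, is larger than that of N4-H1, 0.24. Among the breaking bonds, the bond order of N1-H1 at the transition state, 0.66, is larger than that of C5-N3, 0.32. Measured against each bond's own change, C5-N3 stands at 69% of its change in bond order at the transition state, and C7-C5 stands at 35% of its change in bond order. By this measure the two heavy-atom bonds are further out of step than the forecaster expected, with C5-N3 ahead. On the hydrogen's side, N1-H1 stands at 27% of its change in bond order, and N4-H1 stands at 25% of its change in bond order. The four forming and breaking bonds have made 39% of their change in bond order on average. The blind forecast that the transition state would be central does not hold: the transition state is early.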